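In `[CH:4]#[N+:8][NH-:6].C[C:1](C1CC1)=[CH2:9]>>C[C@@:1]1(C2CC2)[NH:6][N:8]=[CH:4][CH2:9]1` the bonds to be made are C4-C9 and N6-C1, and the bonds to be reduced in order are C4-N8 and C9-C1. The step drawn here, read from left to right, is a 1,3-dipolar cycloaddition of a nitrile imine to an alkene. No bond breaks outright, and all five heavy atoms at the reacting centres stay attached to one another. The nitrile imine `[CH:4]#[N+:8][NH-:6]` is a chain of three heavy atoms. Its carbon end, C4, bears one hydrogen and no other substituent, and a triple bond joins it to the central nitrogen N8, which carries the formal positive charge. The nitrogen end, N6, bears one hydrogen and the formal negative charge, and a bond drawn single joins it to N8. The alkene `[CH2:9]=[C:1](C)C1CC1` has two different ends. C9 is a methylene end with two hydrogens, whereas C1 bears a methyl group and a cyclopropyl group and has no hydrogen. The three-membered ring of the cyclopropyl group stands outside the change, as none of its bonds is made or broken. The carbon end of the nitrile imine joins the methylene end of the alkene through the new bond C4-C9, and the nitrogen end joins the substituted carbon through the new bond N6-C1. In the same step C4-N8 drops to a double bond and C9-C1 drops to a single bond. The product `C[C@:1]1(C2CC2)[CH2:9][CH:4]=[N:8][NH:6]1` is neutral and contains a new ring of five atoms, in the sequence C1, N6, N8, C4, C9. C1 is now a stereocentre bearing N6, C9, the methyl group and the cyclopropyl group; N6 retains its hydrogen, C4 retains its hydrogen, and C9 is a ring methylene. Gas phase, electronic energies, barriers from the separated molecules; the geometries come from B3LYP-D3(BJ)/def2-SVP. The barrier of this step: 4.9 kcal/mol at B3LYP-D3(BJ)/def2-SVP; 8.7 kcal/mol at ωB97M-V/def2-TZVP; the move, +3.8 kcal/mol. Over 173 steps of the class, computed alike, that change has a median of +3.7 kcal/mol; its middle eight tenths run from +3.0 kcal/mol to +5.3 kcal/mol: this step lies inside that span. What to allow for on a next step of this class computed alike: 1.6 kcal/mol around the barrier at B3LYP-D3(BJ)/def2-SVP with the class's median added, as in eight of ten or more of these steps. For this step too the sum came within the allowance: 8.6 kcal/mol, 0.1 kcal/mol from its barrier at ωB97M-V/def2-TZVP.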